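One group is swapped and nothing else: the ketene `CC[C:8](C)=[C:1]=O` carries an ethyl group on C8, and the ketene `C[C:8](Cl)=[C:1]=O` carries a chloro group in that same place. C8 keeps its methyl group in both, and both ketenes meet the same aldehyde, `CC(C)C=O`. The reacting atoms can be read off the labelled reaction of the ethyl member, `CC[C:8](C)=[C:1]=O.CC(C)[CH:2]=[O:9]>>CC[C@:8]1(C)[C:1](=O)[O:9][C@@H:2]1C(C)C`, and of the chloro member, `C[C:8](Cl)=[C:1]=O.CC(C)[CH:2]=[O:9]>>CC(C)[C@H:2]1[C@@:8](C)(Cl)[C:1](=O)[O:9]1`. Two new bonds are made, C8-C2 and C1-O9. C8-C1 drops to a single bond, and C2-O9 drops to a single bond. Both products are drawn with a four-membered ring holding one ring oxygen and a carbonyl group. The varied group stands on C8 itself, an atom that gains a bond.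

What does this one swap do to the barrier? What happens at the transition state to the new bond on the changed atom, and to the other new bond? And how does the step end for each ring?

Before any energy, the ground rules: the level is ωB97M-V/def2-TZVP//B3LYP-D3(BJ)/def2-SVP in the gas phase and the energies are given in electronic energy, unless something else is named; a barrier is counted from the separated molecules. In the calculation, from the chloro member to the ethyl member the barrier in electronic energy above the separated molecules at ωB97M-V/def2-TZVP//B3LYP-D3(BJ)/def2-SVP in the gas phase goes up by 5.1 kcal/mol, from 20.0 kcal/mol to 25.1 kcal/mol.

Next come the transition states, each member on its own. The bond to ask about is C8-C2, which joins the atom carrying the changed group to the aldehyde carbon C2. Then comes C1-O9, which joins the ketene carbon C1 to the aldehyde oxygen O9. How far has each come? Progress on each bond is read from bond orders, and by bond order is meant the Wiberg bond order in the IAO basis, at B3LYP-D3(BJ)/def2-SVP. The optimised structures speak for each member in turn. C1-O9 and C8-C2 are about equally far along at the transition state of the ethyl member. With the chloro group on C8, at the transition state of the chloro member, C1-O9 and C8-C2 are about equally far along.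

How does the whole change in bonding compare between the two? Side by side, the two members are about the same in the mean share of their change in bond order that the two forming bonds have made, the share of its change in bond order that C8-C2 has made, the share of its change in bond order that C1-O9 has made and the synchronicity, all at the transition state. And where on the path does the saddle point fall? In the calculation, the transition state is early in both members.

Now to the end of the step, with the new ring closed and the molecules relaxed. The reaction energy in electronic energy between the separate, relaxed molecules of the two sides at ωB97M-V/def2-TZVP//B3LYP-D3(BJ)/def2-SVP in the gas phase for the chloro member, -40.5 kcal/mol, is lower than that for the ethyl member, -35.7 kcal/mol.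

A last look goes back to the barriers, where the barrier in electronic energy above the separated molecules at B3LYP-D3(BJ)/def2-SVP in the gas phase for the chloro member, 16.3 kcal/mol, is lower than that for the ethyl member, 21.9 kcal/mol.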